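`COc1ccccc1[C:5]#[N+:3][CH-:1]/[CH:8]=[CH:7]/C`

How far has C5-C7 come by the time this chain reaches its transition state? I start with the drawing: `COc1ccccc1[C:5]#[N+:3][CH-:1]/[CH:8]=[CH:7]/C>>COc1ccccc1[C:5]1=[N:3][CH:1]=[CH:8][C@H:7]1C`. As drawn, from left to right, this step is a 1,5-electrocyclisation of a C-vinyl nitrile ylide.

I read the left side atom by atom. C5 carries a benzene ring with a methoxy group on the neighbouring ring carbon, and C5 is triple-bonded to N3. N3 has the formal plus charge. C1 has the formal minus charge and one hydrogen. C8 joins C1 by a single bond, and C8 is double-bonded to C7. C7 bears a methyl group and one hydrogen.

Now the right side. The product holds a five-membered ring of four carbons and one nitrogen. The new bond is C5-C7, between the two ends of the chain. I take the other drawn changes one at a time. C5-N3 drops to a double bond. C8-C7 drops to a single bond. C1-C8 rises to a double bond.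

I write down what stays open. How wide is the gap between C5 and C7 at the top? How much of the new bond is there? Have the old bonds moved yet? Do the two ring ends change their charge? How high is the climb, and where does it end?

I go to the top of the path. The optimised structure has a C5-C7 distance of 2.40 Å at the transition state. The closed ring has a C5-C7 distance of 1.52 Å at the product end of the path.

Now I need bond orders. The charges are IAO charges and the bond orders are of Wiberg's kind, in the IAO basis, at B3LYP-D3(BJ)/def2-SVP. The new bond shows a C5-C7 bond order of 0.32 at the transition state, and C5-C7 has covered 26% of the way to its product bond order. The chain bonds I marked stand at a C5-N3 bond order of 1.84, a C1-C8 bond order of 1.37 and a C8-C7 bond order of 1.52. Then the bond from N3 to its other carbon shows a C1-N3 bond order of 1.38. I can place the top now: the saddle point is early. Is there a stop on the way?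

The path runs in one stage.

Next, the charges at the two ends of the new bond. Side by side stand a charge of -0.05 e on C5 at the reactant end of the path and a charge of 0.01 e on C5 at the transition state. At the other end I find a charge of -0.14 e on C7 at the reactant end of the path and a charge of -0.15 e on C7 at the transition state.

I turn to the energy. The level is ωB97M-V/def2-TZVP//B3LYP-D3(BJ)/def2-SVP in the gas phase, the energies are given in electronic energy and a barrier is counted from the minimum at the reactant end of the path, unless something else is named. The climb comes out as a barrier of 9.5 kcal/mol above the minimum at the reactant end of the path, in electronic energy at ωB97M-V/def2-TZVP//B3LYP-D3(BJ)/def2-SVP in the gas phase. Does a continuum medium touch that number?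

Going from the gas phase to a conductor-like polarizable continuum model of acetonitrile at B3LYP-D3(BJ)/def2-SVP, in electronic energy, lowers the barrier, counted from the minimum at the reactant end of the path, by 1.3 kcal/mol.

One question remains, the end of the step. The ring closes with a reaction energy of -48.0 kcal/mol between the minima at the two ends of the path, in electronic energy at ωB97M-V/def2-TZVP//B3LYP-D3(BJ)/def2-SVP in the gas phase.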